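How far is the barrier corrected when carbon dioxide adds across the double bond of this ketone, which way, and what margin do I keep for a further step of the same class?

Let us start with what sits on the reacting atoms in `CC(=O)[C:1](C)=[CH2:8].O=[C:6]=[O:3]>>CC(=O)[C:1]1(C)[O:3][C:6](=O)[CH2:8]1`: C1 carries a methyl group and an acetyl group, C8 is a methylene end, and C6 of carbon dioxide carries two doubly bonded oxygens, O3 being one of them. The steps of one class all share one pattern of changing bonds between the same elements; in this step a carbon-carbon bond forms, a carbon-oxygen bond forms, a carbon-carbon double bond becomes a single bond and a carbon-oxygen double bond becomes a single bond; the members are steps that start from two molecules, taken from a public data set and computed anew. For the class it counts which bonds change and which of them share an atom, nothing else in the molecules; no member has more than 10 non-hydrogen atoms.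

Now to your step. The ketone has its carbonyl group directly on C1, and C1 and C8 are the two carbons of its double bond. The partner brings its own double bond, C6-O3. C8-C6 forms and C1-O3 forms. C1-C8 drops to a single bond, and C6-O3 drops to a single bond. At the saddle point the reacting atoms form a ring of four atoms. The product holds a new four-membered ring, a beta-lactone: C1 now bears the ring oxygen O3, C8 is a ring methylene bonded to C6, and C6 is the lactone carbonyl carbon.

The two barriers are taken from the separated molecules; one level serves throughout, B3LYP-D3(BJ)/def2-SVP in the gas phase, for geometries and harmonic frequencies too; in this class two molecules meet at the saddle point. To the electronic barrier is added the change in zero-point energy, the energy that a molecule's vibrations keep even at absolute zero. This step has an electronic barrier of 46.4 kcal/mol; with zero-point energy it stands at 46.5 kcal/mol: a correction of +0.1 kcal/mol. Over 181 counted steps of the class: a median correction of +1.0 kcal/mol, +0.1 kcal/mol to +2.0 kcal/mol for four in five; this step's correction lies at the lower end of that range. On a further step of the class add 1.0 kcal/mol to the electronic barrier and keep a margin of 1.0 kcal/mol: that held in at least four of five counted steps. The rule's answer for this step is 47.4 kcal/mol, the calculated barrier 46.5 kcal/mol; they part by 0.9 kcal/mol: inside the margin.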